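`C1CC[C:8]([CH:1]=[O:3])=[C:9]([CH3:5])C1`

What does swapping the hydrogen on C1 for a 3-pyridyl group do to the passage of H5 from C5 to O3?

Let us put the hydrogen member on the board: `C1CC[C:8]([CH:1]=[O:3])=[C:9]([CH3:5])C1>>C1CC/[C:8](=[CH:1]/[OH:3])[C:9](=[CH2:5])C1`. The ring has six members. C8 and C9 are ring atoms joined by the drawn double bond. C8 carries the carbonyl carbon C1 with its oxygen O3, and C9 carries the methyl carbon C5. H5 sits on C5 on the left and on O3 on the right. H5-O3 forms and H5-C5 breaks. Around them, C5-C9 rises to a double bond, C9-C8 drops to a single bond, C8-C1 rises to a double bond and C1-O3 drops to a single bond.

Now the second member, `[CH3:5][C:9]1=[C:8]([C:1](=[O:3])c2cccnc2)CCCC1`. The one change is on C1: where the first member has a hydrogen, this one has the 3-pyridyl group. C1 is bonded to O3, the atom that gains H5, and the group sits next to that reacting atom. C5, the atom that loses H5, is reached from C1 through C8 and C9.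

We have three questions. How high is the barrier in each member? How far has each bond come at the transition state? Where does each step end?

For the energies, energies are given in electronic energy at ωB97M-V/def2-TZVP//B3LYP-D3(BJ)/def2-SVP in the gas phase and a barrier is counted from the reactant at its lowest located minimum, unless something else is named. In the calculation, going from the hydrogen member to the 3-pyridyl member raises the barrier in electronic energy above the reactant at its lowest located minimum at ωB97M-V/def2-TZVP//B3LYP-D3(BJ)/def2-SVP in the gas phase by 1.2 kcal/mol, from 33.2 kcal/mol to 34.4 kcal/mol.

Now the saddle points, one member at a time. By bond order is meant the Wiberg bond order in the IAO basis, at B3LYP-D3(BJ)/def2-SVP. The group stands next to O3. The bond to ask about is H5-O3, and with it H5-C5. How far has each come in the hydrogen member? H5-C5 and H5-O3 are about equally far along at the transition state of the hydrogen member. And with the 3-pyridyl group on C1? H5-C5 and H5-O3 are about equally far along at the transition state of the 3-pyridyl member. Where does each saddle point stand on the path? The transition state is central in both members. Setting the members side by side, the two members are about the same in the mean share of their change in bond order that the two forming and breaking bonds have made, the share of its change in bond order that H5-O3 has made, the share of its change in bond order that H5-C5 has made and the synchronicity, all at the transition state.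

That leaves the end of the step, the products `C=C1CCCC/C1=C/O` and `C=C1CCCC/C1=C(/O)c1cccnc1`. The optimised end points tell us that the reaction energy in electronic energy between the reactant and the product, each at its lowest located minimum at ωB97M-V/def2-TZVP//B3LYP-D3(BJ)/def2-SVP in the gas phase for the hydrogen member, 14.9 kcal/mol, is higher than that for the 3-pyridyl member, 12.2 kcal/mol.

Finally, beside the first pair of barriers, the barrier in electronic energy above the reactant at its lowest located minimum at B3LYP-D3(BJ)/def2-SVP in the gas phase for the hydrogen member, 30.2 kcal/mol, and that for the 3-pyridyl member, 30.4 kcal/mol, are about the same.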